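As drawn, the reaction is `CC[C:3](=[O:2])/[C:8](OC(C)=O)=[C:7](/C)[O:9][C:6](C)=O>>CC/[C:3]([O:2][C:6](C)=O)=[C:8](\OC(C)=O)[C:7](C)=[O:9]`, and an ethyl group sits on the ketone carbon C3 while a methyl group sits on the enol carbon C7. As drawn, from left to right, this step is a 1,5-shift of an acyl group between the two oxygens of an enol ester of a 1,3-dicarbonyl compound. Reactant and product are isomers, each with one ketone, one carbon-carbon double bond and two acetoxy groups. The reactant is an ethyl ketone: C3 carries the ethyl group, a double bond to O2 and a single bond to C8. C8 bears an acetoxy group of its own, and that group has no bond among those that change. C8 is joined by a double bond to C7, which carries the methyl group and O9. O9 links C7 to the acetyl carbon C6, and C6 bears a methyl group and a carbonyl oxygen. Five atoms in a row, O2, C3, C8, C7 and O9, connect the two oxygens between which the acetyl group is exchanged. One bond forms and one breaks: O2-C6 forms and O9-C6 breaks. The four bonds of the chain change their order: O2-C3 drops to a single bond, C3-C8 rises to a double bond, C8-C7 drops to a single bond and C7-O9 rises to a double bond. The product is a methyl ketone with O9 as its carbonyl oxygen on C7, and C3 now bears the ethyl group, the acetylated oxygen O2 and a double bond to C8. B3LYP-D3(BJ)/def2-SVP, gas phase, for energies, geometries and harmonic frequencies alike; in this class one molecule passes through the saddle point, and both barriers count from the reactant at its lowest located minimum. Zero-point energy is what a molecule's vibrations keep at absolute zero; a barrier takes in its change from starting point to saddle point. The barrier goes from 13.6 kcal/mol in electronic energy to 13.5 kcal/mol with zero-point energy: by -0.1 kcal/mol. Over 213 counted reactions of the class: a median of -0.5 kcal/mol, -0.9 kcal/mol to -0.3 kcal/mol for four in five. Taking 0.5 kcal/mol off the electronic barrier of each of these reactions gave the one with zero-point energy to within 0.4 kcal/mol in at least four cases in five: the margin to keep. Here: 13.6 kcal/mol less 0.5 kcal/mol leaves 13.1 kcal/mol, against 13.5 kcal/mol computed: 0.4 kcal/mol apart, inside the margin.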